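`CC(C)[C:7]([C:5]1=[C:6]([CH3:8])CCC1)=[O:3]>>CC(C)/[C:7](=[C:5]1\CCC[C:6]1=[CH2:8])[OH:3]`

`COC(OC)[C:7](=[O:3])[C:5]1=[C:6]([CH3:8])CCC1>>COC(OC)/[C:7]([OH:3])=[C:5]1\CCC[C:6]1=[CH2:8]`

Taken from left to right as drawn, each of the two reactions is a [1,5] sigmatropic shift of hydrogen from a methyl group, cis to the carbonyl group, to the oxygen of an enone or enal, giving a dienol.

The isopropyl member and the dimethoxymethyl member have the same five-membered carbon ring, with the same atom labels on it. On the left-hand side of each reaction stands the enone. Its ring holds a double bond between C5 and C6. C5 carries the carbonyl carbon C7, which is double-bonded to O3, and C6 carries the methyl carbon C8, which holds H8. On the right-hand side stands the dienol, with a hydroxyl group on C7 and a methylene end on C6.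

Reading one side against the other, H8-O3 is a new bond and H8-C8 is lost. C8-C6 rises to a double bond. C5-C7 rises to a double bond. C6-C5 drops to a single bond. C7-O3 drops to a single bond. All of this applies to both reactions.

The one group that is changed stands on C7: an isopropyl group in the isopropyl member, a dimethoxymethyl group in the dimethoxymethyl member. On each side of each reaction, that group is attached directly to C7, an atom whose bonds change.

A difference of 1.0 kcal/mol or less is too close to call; above that, the lower reaction energy is the more negative or less positive one; the reaction energies compared are electronic ones, from the single level B3LYP-D3(BJ)/def2-SVP; right-hand side less left-hand side, taken between the reactant and the product, each at its lowest located minimum: that is either member's reaction energy; structures are not part of the comparison: reactants and products are the gas-phase ones in both media.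

Taken in the gas phase, the reaction energy is 13.4 kcal/mol in the isopropyl member's case and 12.2 kcal/mol in the dimethoxymethyl member's: the dimethoxymethyl member is lower in reaction energy by 1.2 kcal/mol.

The isopropyl member's reaction energy in a conductor-like polarizable continuum model of acetonitrile amounts to 14.6 kcal/mol, the dimethoxymethyl member's to 10.7 kcal/mol; the two differ by 3.9 kcal/mol, with the dimethoxymethyl member the lower.

On paper, the dimethoxymethyl member's reaction forwards and the isopropyl member's backwards add up to an exchange, whose energy is the dimethoxymethyl member's reaction energy less the isopropyl member's.

Between the gas phase and the conductor-like model of acetonitrile the shifts in reaction energy are +1.2 kcal/mol for the isopropyl member, -1.5 kcal/mol for the dimethoxymethyl member; that takes the difference from -1.2 kcal/mol to -3.9 kcal/mol: a change of 2.7 kcal/mol.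

In this class, where 148 pairs of 120 reactions are counted, by size, reaction energies shift by 1.1 kcal/mol in the median and differences change by 0.3 kcal/mol; eight in ten differences change by no more than 0.7 kcal/mol; for the 89 pairs that can be ranked in the gas phase, the ranking in the conductor-like model of acetonitrile is the same in 85, reversed in none and too close to call in 4; the pairs counted for the class include this pair.

Given a further pair from this class, the difference in the conductor-like model of acetonitrile can be put equal to the one in the gas phase, a rule that is off by 0.7 kcal/mol or less eight times out of ten; the lower member stays the lower in 85 of 89 pairs that can be ranked; one reaction energy alone shifts by 1.1 kcal/mol in the median, at least double the 0.3 kcal/mol of a difference; what is measured is the change of medium, not the error of the continuum model.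

Held against that rule, this pair's difference changes by 2.7 kcal/mol, outside the rule's 0.7 kcal/mol; the dimethoxymethyl member stays the lower member, in the gas phase and in the conductor-like model of acetonitrile.

How often such an estimate holds was counted on some computed cases of the class; for further cases it may hold less often.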